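On seeing the structures, the forecaster pictured a four-centre exchange in which the small carbonyl partner would wedge itself into a carbon-carbon single bond of the larger one. The reactants are `[O:4]=[CH2:7]` and `NC[CH2:3][CH:6]=O`, and the product is the single molecule `NC[CH2:3][CH2:7][O:4][CH:6]=O`. Read off the drawn structures, C7-C3 forms and C6-O4 forms, while C3-C6 breaks. C7-O4, drawn double in the reactant, drops to a single bond in the product. C6 keeps its own doubly bonded oxygen on both sides of the equation. The four reacting atoms C3, C6, O4 and C7 form a ring of four atoms at the saddle point.

The forecaster reasoned that a ring this small would be poorly suited to orbital overlap. It reasoned that C3 would have to be partly bonded to C6 and to C7 at once, and that the angles at all four centres would be forced. The forecaster judged that neither the amino group nor the alkyl chain would stabilise the charge separation that should develop. A high barrier was therefore expected, above what polar additions or six-centre shifts would require. The forecaster thought that the transition state should sit near the middle. Both the breaking and the forming carbon-carbon contact were expected to be stretched. The breaking bond was expected to be the shorter of the two, since in the forecaster's view a sigma bond would resist stretching while the new bond would still be weakly made.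

The geometry comes before the energies. At the saddle point the calculation gives 2.13 Å for C7-C3 and 1.80 Å for C6-O4 and 2.03 Å for C3-C6 at the transition state. How much bonding these distances carry is a matter of bond orders; the bond orders are of Wiberg's kind, in the IAO basis and the charges are IAO charges, at B3LYP-D3(BJ)/def2-SVP on the data set's geometries. The calculation gives C7-C3 with a bond order of 0.37 at the transition state, C6-O4 with a bond order of 0.42 and C3-C6 with a bond order of 0.41. The carbonyl bond of the small partner appears as C7-O4 with a bond order of 1.33. On the two forming bonds: the bond order of C7-C3 at the transition state, 0.37, and that of C6-O4, 0.42, are about the same. Set against the change of each bond between reactant and product, C7-C3 has made 37% of its change in bond order at the transition state, and C6-O4 has made 37% of its change in bond order. For the breaking bond, C3-C6 has made 59% of its change in bond order. Over the whole ring, on average the three forming and breaking bonds stand at 44% of their change in bond order. The charges show how the ring is polarised: the calculation gives C3 with a charge of -0.37 e and C6 with a charge of 0.34 e. On the side of the small partner it gives O4 with a charge of -0.44 e and C7 with a charge of 0.09 e.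

The question of height needs a convention: unless something else is named, an energy here is an electronic energy at B3LYP-D3/TZVP in the gas phase, and a barrier is counted from the separate reactants, each as the data set optimised it on its own. The RGD1 data set gives the energies, at B3LYP-D3/TZVP; ours, on the set's geometries, are the bond orders and charges, at B3LYP-D3(BJ)/def2-SVP; the set assigned the saddle point to this reaction with a trained classifier, and it reports no path followed from it at a DFT level. For the forward direction the calculation gives a barrier of 64.3 kcal/mol in electronic energy at B3LYP-D3/TZVP in the gas phase (above the separate reactants, each as the data set optimised it on its own). The balance between the two sides is a reaction energy in electronic energy at B3LYP-D3/TZVP in the gas phase (between the molecules of the two sides, each as the data set optimised it on its own) that comes to -30.4 kcal/mol. For the way back the calculation gives a reverse barrier of 94.6 kcal/mol in electronic energy at B3LYP-D3/TZVP in the gas phase (above the product as the data set optimised it on its own).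

The verdicts can now be taken item by item. On the height: the blind forecast of 65.0 kcal/mol for the barrier in electronic energy at B3LYP-D3/TZVP in the gas phase (above the separate reactants, each as the data set optimised it on its own) lies 0.7 kcal/mol over the calculated value and counts as a hit. On the position of the saddle point: the blind forecast that the transition state would be central holds: the transition state is central. On the forming carbon-carbon bond: the blind forecast of 2.15 Å for C7-C3 at the transition state is 0.02 Å longer than the calculated value and counts as a hit. On the breaking carbon-carbon bond: the forecast of 2.05 Å for C3-C6 is 0.02 Å longer than the calculated value and counts as a hit.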